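Here is what the forecaster saw: `Br[C:8]#[N+:6][O-:7].C[C:2](C1CC1)=[CH2:3]>>C[C@:2]1(C2CC2)[C:8](Br)=[N:6][O:7][CH2:3]1`. The forecaster thought the pairing in this drawing was the less natural one.

As drawn, from left to right, this step is a 1,3-dipolar cycloaddition of a nitrile oxide to an alkene. Partner A is `[O-:7][N+:6]#[C:8]Br`, which bears N6, O7 and C8, and partner B is `[CH2:3]=[C:2](C)C1CC1`, which bears C2 and C3.

I read the structures before anything else. C2 carries a methyl group and a cyclopropyl group. C3 is a bare methylene end. C8 bears the bromine. N6 sits between C8 and O7. I count two forming bonds: C8-C2 forms and O7-C3 forms. C2-C3 drops to a single bond, and C8-N6 drops from a triple to a double bond. The product ring runs C2, C3, O7, N6, C8, and it has five atoms. The cyclopropyl ring stands untouched in the drawing. That settles the connectivity.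

Now the forecaster's line. It reasoned that both groups on C2 release electrons and that the density of the double bond should be pushed toward C3. The forecaster judged C8 to be the electrophilic end of the dipole. The easy pairing would put C8 on C3 and O7 on C2. The forecaster argued that the drawn pairing of C8 with C2 goes against the polarisation of the alkene. That should raise the barrier. Bromine should keep the dipole reactive. The forecaster expected C8-C2 at the more substituted carbon to be the longer forming bond. The carbon-oxygen bond to the open methylene end should be the shorter one. The forecaster pictured both forming bonds as distant from their final lengths. It concluded that the transition state would sit early.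

I leave the structures now and turn to the calculation. The path has a single stage. Its saddle point has a single imaginary frequency of 368i cm-1. Energies are given in electronic energy at ωB97M-V/def2-TZVP//B3LYP-D3(BJ)/def2-SVP in the gas phase and a barrier is counted from the separated molecules, unless something else is named.

How high is the climb? First comes a 7.3 kcal/mol barrier at B3LYP-D3(BJ)/def2-SVP in the gas phase, in electronic energy, above the separated molecules. The climb I need is a 12.5 kcal/mol barrier at ωB97M-V/def2-TZVP//B3LYP-D3(BJ)/def2-SVP in the gas phase, in electronic energy, above the separated molecules, and the blind forecast of 13.5 kcal/mol for the barrier in electronic energy above the separated molecules at ωB97M-V/def2-TZVP//B3LYP-D3(BJ)/def2-SVP in the gas phase was 1.0 kcal/mol too high, which counts as a hit. I also want the end point of the step. It comes with a -56.7 kcal/mol reaction energy at ωB97M-V/def2-TZVP//B3LYP-D3(BJ)/def2-SVP in the gas phase, in electronic energy, between the separate, relaxed molecules of the two sides.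

Where does the energy of the climb go? I split the saddle point into its two distorted partners. The electronic distortion energy of partner B at B3LYP-D3(BJ)/def2-SVP in the gas phase, 4.9 kcal/mol, is smaller than that of partner A, 16.6 kcal/mol. The 16.6 kcal/mol of electronic energy to distort partner A, the 4.9 kcal/mol of electronic energy to distort partner B and the electronic interaction energy of -14.2 kcal/mol between them add up to the barrier of 7.3 kcal/mol in electronic energy above the separated molecules at B3LYP-D3(BJ)/def2-SVP in the gas phase.

Now the geometry, one forming bond at a time. The optimised structure has a C8-C2 distance of 2.29 Å at the transition state, and the forecast of 2.30 Å for C8-C2 was 0.01 Å too long, which counts as a hit. At the oxygen end I find an O7-C3 distance of 2.35 Å. The forecast of 2.15 Å for O7-C3 was 0.20 Å too short. The guess that C8-C2 would be the longer forming bond does not hold. For scale, the ring closes with a C8-C2 distance of 1.52 Å at the product end of the path and an O7-C3 distance of 1.44 Å.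

I move from distances to electrons. The bond orders are of Wiberg's kind, in the IAO basis and the charges are IAO charges, at B3LYP-D3(BJ)/def2-SVP. The bond order of C8-C2 at the transition state, 0.25, and that of O7-C3, 0.22, are about the same. The bonds inside the partners stand at C8-N6 with a bond order of 2.07 at the transition state, C2-C3 with a bond order of 1.62 and O7-N6 with a bond order of 1.41. Charge moves between the partners too: partner A has taken up 0.08 e of charge at the transition state, and partner B has given up 0.08 e of charge at the transition state.

How far have the new bonds come? C8-C2 has covered 26% of the way to its product bond order at the transition state, and O7-C3 has covered 23% of the way to its product bond order. The two forming bonds have made 24% of their change in bond order on average. The blind forecast that the transition state would be early holds: the saddle point is early.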